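`C/[CH:9]=[CH:8]/CO.FC(F)(F)[C:7](=[O:2])[O:6][OH:1]`

A synthetic chemist reads the drawing first. C9 carries a methyl group and C8 carries a hydroxymethyl group, and a double bond joins these two carbons. In the other molecule, C7 is the carbonyl carbon and bears the trifluoromethyl group. O2 is its carbonyl oxygen, O6 links it to O1, and O1 holds H1. The step as drawn is `C/[CH:9]=[CH:8]/CO.FC(F)(F)[C:7](=[O:2])[O:6][OH:1]>>C[C@@H:9]1[C@@H:8](CO)[O:1]1.FC(F)(F)[C:7]([OH:2])=[O:6]`. As drawn, from left to right, this step is an epoxidation of an alkene by a peracid (the Prilezhaev reaction). Reading the two sides against each other, C9-O1 and C8-O1 form, O1-O6 and O1-H1 break, and H1-O2 forms.

What might one make of that with no computer at hand? The forecaster pictured one transition state with no intermediate, so the path should run in a single stage. The forecaster reasoned that the proton move from O1 to O2 would be nearly complete as O1-O6 broke, while the carbon-oxygen bonds would still be forming. It concluded that H1-O2 should change before C9-O1 along the path. The trifluoromethyl group was expected to make the peracid a strong oxidant, and the forecaster argued that the transition state would therefore be early. That group should also lower the barrier, and the forecaster guessed a value for it above the complex.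

Now for the calculation. In all that comes next, barriers are counted from the complex of the two partners; unless something else is named they are given in electronic energy, in the gas phase, at B3LYP-D3(BJ)/def2-SVP. The charges are IAO charges and the bond orders are of Wiberg's kind, in the IAO basis.

Start at O1 and its distances to C9 and C8, with H1 and O6 in view as well. 3% into the stretch of the path in which the bonds change, the electronic energy at B3LYP-D3(BJ)/def2-SVP in the gas phase stands at 7.4 kcal/mol above the complex of the two partners; C9-O1 is 2.41 Å long (bond order 0.07), C8-O1 is 2.49 Å long (0.07), H1-O2 is 1.83 Å long (0.08), O1-H1 is 0.99 Å long (0.76), O1-O6 is 1.53 Å long (0.85).

Where does the transition state lie on this stretch? The transition state comes at 29% of the stretch of the path in which the bonds change. On its position, the blind forecast that the transition state would be early holds: judged by how far the bond changes have come, the transition state is early. At that saddle point the two carbons are the pair to compare: C9-O1 and C8-O1 are about equally far along at the transition state. Between the breaking bond at O6 and the new bond at O2, the answer runs this way: at the transition state, O1-O6 is further along than H1-O2.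

How high is that saddle point? The calculation puts it at a barrier of 11.4 kcal/mol in electronic energy above the complex of the two partners at B3LYP-D3(BJ)/def2-SVP in the gas phase. Beside that stands a barrier of 19.6 kcal/mol in electronic energy above the complex of the two partners at ωB97M-V/def2-TZVP//B3LYP-D3(BJ)/def2-SVP in the gas phase. For the height, the blind forecast of 12.0 kcal/mol for the barrier in electronic energy above the complex of the two partners at B3LYP-D3(BJ)/def2-SVP in the gas phase lies 0.6 kcal/mol over the calculated value and counts as a hit.

Do the bonds change together or one after the other? The blind forecast that H1-O2 would change before C9-O1 along the path does not hold: along the path H1-O2 lags behind C9-O1. For the carbon-oxygen pair, C9-O1 reaches half of its change at 51% of the stretch of the path in which the bonds change, and C8-O1 reaches half of its change at 54% of that stretch. Around O1 and O6, O1-O6 reaches half of its change at 35% of that stretch. For the two bonds to H1, along the path H1-O2 and O1-H1 change together.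

And the profile as a whole? The blind forecast that the path would run in one stage holds: the path runs in one stage.

Now turn to H1 and the two oxygens it moves between, O1 and O2, on the far side of the saddle point. 100% into the stretch of the path in which the bonds change, the electronic energy at B3LYP-D3(BJ)/def2-SVP in the gas phase stands at 38.9 kcal/mol below the complex of the two partners; C9-O1 is 1.53 Å long (bond order 0.85), C8-O1 is 1.57 Å long (0.84), H1-O2 is 1.11 Å long (0.62), O1-H1 is 1.52 Å long (0.22), O1-O6 is 2.38 Å long (0.01). The point at 100% of that stretch is not the path's end: its energy stands 27.7 kcal/mol above the minimum at the product end of the path. The calculation gives a -66.6 kcal/mol reaction energy in electronic energy between the minima at the two ends of the path at B3LYP-D3(BJ)/def2-SVP in the gas phase.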